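Start with what is drawn. The nitrone `CC/[CH:9]=[N+:4](/C)[O-:2]` carries an ethyl group on its carbon C9 and a methyl group on N4, and O2 is bonded to that same nitrogen and bears the formal negative charge. The alkene `CCC[CH:5]=[CH2:3]` has a propyl group on C5, while its other end, C3, is a plain methylene end. C9 and O2 are the two ends of the nitrone that react, and each can meet either alkene carbon. In one pairing C9-C3 and O2-C5 form, as in `CC/[CH:9]=[N+:4](/C)[O-:2].CCC[CH:5]=[CH2:3]>>CCC[C@@H:5]1[O:2][N:4](C)[C@@H:9](CC)[CH2:3]1`. In the other pairing C9-C5 and O2-C3 form, as in `CC/[CH:9]=[N+:4](/C)[O-:2].CCC[CH:5]=[CH2:3]>>CCC[C@@H:5]1[C@@H:9](CC)[N:4](C)[O:2][CH2:3]1`. Either way two bonds form, C9-N4 and C3-C5 drop to single bonds, and a ring of five atoms closes, holding O2, N4, C9, C3 and C5. The names of the paths come from this fork. The substituted carbon is C5, so "substituted carbon at oxygen" means the pairing that joins C5 to O2, and "substituted carbon at carbon" means the pairing that joins C5 to C9. Each pairing then comes in an endo and an exo form, named by the propyl group, which makes four paths from the same two molecules.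

A forecaster saw only these structures. The forecaster reasoned that the frontier match would put O2 on C5 and C9 on the terminal carbon C3. The forecaster argued that this pairing would keep the ethyl-bearing and propyl-bearing carbons apart in the ring. The forecaster expected that the two paths joining C9 to C5 would have the higher barriers, with ethyl and propyl meeting at that bond. Within each pairing the forecaster expected that the exo path would have the lower barrier. The forecaster reasoned that alkyl groups would give the endo paths no reward.

What follows is electronic energy at ωB97M-V/def2-TZVP on geometries from B3LYP-D3(BJ)/def2-SVP in the gas phase, with each barrier counted from the separated molecules, wherever nothing else is named. On the four barriers, the blind forecast that the barriers would rise in the order the exo substituted carbon at oxygen path, the endo substituted carbon at oxygen path, the exo substituted carbon at carbon path and the endo substituted carbon at carbon path holds as far as the calculation tells them apart: in rising order of the barrier in electronic energy above the separated molecules at ωB97M-V/def2-TZVP//B3LYP-D3(BJ)/def2-SVP in the gas phase: the exo substituted carbon at oxygen path, 13.3 kcal/mol; the endo substituted carbon at oxygen path, 14.8 kcal/mol; the endo substituted carbon at carbon path, 16.5 kcal/mol, and the exo substituted carbon at carbon path, 17.2 kcal/mol, about the same.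

Now set the two paths with the substituted carbon at oxygen side by side: the barrier in electronic energy above the separated molecules at ωB97M-V/def2-TZVP//B3LYP-D3(BJ)/def2-SVP in the gas phase of the endo substituted carbon at oxygen path lies 1.5 kcal/mol above that of the exo substituted carbon at oxygen path. The exo substituted carbon at oxygen path is favoured over the endo substituted carbon at oxygen path, of the paths computed. Crossing to the other pairing, the barrier in electronic energy above the separated molecules at ωB97M-V/def2-TZVP//B3LYP-D3(BJ)/def2-SVP in the gas phase of the exo substituted carbon at oxygen path lies 3.2 kcal/mol below that of the endo substituted carbon at carbon path. Within the two exo paths, the barrier in electronic energy above the separated molecules at ωB97M-V/def2-TZVP//B3LYP-D3(BJ)/def2-SVP in the gas phase of the exo substituted carbon at carbon path lies 3.9 kcal/mol above that of the exo substituted carbon at oxygen path.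

Next come the transition states themselves. The charges are IAO charges and the bond orders are of Wiberg's kind, in the IAO basis, at B3LYP-D3(BJ)/def2-SVP. How far has each path come at its transition state? On average the two forming bonds stand at 37% of their change in bond order at the transition state of the exo substituted carbon at oxygen path, and the transition state of the exo substituted carbon at oxygen path is early. On average the two forming bonds stand at 38% of their change in bond order at the transition state of the endo substituted carbon at oxygen path, and the transition state of the endo substituted carbon at oxygen path is early. On average the two forming bonds stand at 40% of their change in bond order at the transition state of the exo substituted carbon at carbon path, and the transition state of the exo substituted carbon at carbon path is early. On average the two forming bonds stand at 40% of their change in bond order at the transition state of the endo substituted carbon at carbon path, and the transition state of the endo substituted carbon at carbon path is central.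

How evenly do the two new bonds share the work? The paths with the substituted carbon at oxygen show a synchronicity of 0.91 at the transition state of the exo substituted carbon at oxygen path and a synchronicity of 0.93 at the transition state of the endo substituted carbon at oxygen path. The paths with the substituted carbon at carbon show a synchronicity of 0.94 at the transition state of the endo substituted carbon at carbon path and a synchronicity of 0.96 at the transition state of the exo substituted carbon at carbon path.

What charge do the two alkene carbons carry at these saddle points? The oxygen pairing has C3 with a charge of -0.33 e at the transition state of the exo substituted carbon at oxygen path and C5 with a charge of -0.07 e. Its endo partner has C3 with a charge of -0.34 e at the transition state of the endo substituted carbon at oxygen path and C5 with a charge of -0.06 e. The carbon pairing has C3 with a charge of -0.23 e at the transition state of the exo substituted carbon at carbon path and C5 with a charge of -0.17 e. Its endo partner has C3 with a charge of -0.23 e at the transition state of the endo substituted carbon at carbon path and C5 with a charge of -0.17 e.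

A second set of barriers comes from the method behind the geometries, with an 8.2 kcal/mol barrier in electronic energy above the separated molecules at B3LYP-D3(BJ)/def2-SVP in the gas phase on the exo substituted carbon at oxygen path and a 9.6 kcal/mol barrier in electronic energy above the separated molecules at B3LYP-D3(BJ)/def2-SVP in the gas phase on the endo substituted carbon at oxygen path. The same method gives an 11.3 kcal/mol barrier in electronic energy above the separated molecules at B3LYP-D3(BJ)/def2-SVP in the gas phase on the endo substituted carbon at carbon path and a 12.1 kcal/mol barrier in electronic energy above the separated molecules at B3LYP-D3(BJ)/def2-SVP in the gas phase on the exo substituted carbon at carbon path.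

Each path ends at its own ring. The product `CCC[C@H]1C[C@@H](CC)N(C)O1` comes with a reaction energy on the exo substituted carbon at oxygen path of -33.6 kcal/mol in electronic energy between the separate, relaxed molecules of the two sides at ωB97M-V/def2-TZVP//B3LYP-D3(BJ)/def2-SVP in the gas phase. The product `CCC[C@H]1C[C@H](CC)N(C)O1` comes with a reaction energy on the endo substituted carbon at oxygen path of -35.1 kcal/mol in electronic energy between the separate, relaxed molecules of the two sides at ωB97M-V/def2-TZVP//B3LYP-D3(BJ)/def2-SVP in the gas phase. The product `CCC[C@H]1CON(C)[C@@H]1CC` comes with a reaction energy on the endo substituted carbon at carbon path of -31.4 kcal/mol in electronic energy between the separate, relaxed molecules of the two sides at ωB97M-V/def2-TZVP//B3LYP-D3(BJ)/def2-SVP in the gas phase. The product `CCC[C@H]1CON(C)[C@H]1CC` comes with a reaction energy on the exo substituted carbon at carbon path of -30.4 kcal/mol in electronic energy between the separate, relaxed molecules of the two sides at ωB97M-V/def2-TZVP//B3LYP-D3(BJ)/def2-SVP in the gas phase.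

Does the reaction energy go along with the barrier here?

Among the four paths, in four of the five pairs that differ in both, the lower barrier in electronic energy above the separated molecules at ωB97M-V/def2-TZVP//B3LYP-D3(BJ)/def2-SVP in the gas phase goes with the lower reaction energy between the separate, relaxed molecules of the two sides, in the other one with the higher.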